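Which bonds have to be made and broken can be read off the labelled atoms of `C[C:6](N)(O)[C:8](C)(N)[CH2:7][OH:9]>>C[C:6](N)(O)[CH2:7][C:8](C)(N)[OH:9]`. A carbon-carbon bond forms, a carbon-oxygen bond forms, a carbon-carbon bond breaks and a carbon-oxygen bond breaks: this pattern the step shares with the other members of its class, steps that start from one molecule, all from two public data sets, all recomputed at one level. The class takes in which changing bonds share an atom and leaves out all else in a structure; in size the members go up to 10 non-hydrogen atoms.

C6-C7 and C8-O9 are the two new bonds, and C6-C8 and C7-O9 are the two that break. The reactant is an open chain whose reacting atoms run in the sequence C6, C8, C7, O9, and it carries no formal charge. C6 bears a methyl group, an amino group and a hydroxyl group, and it is joined to C8. C8 bears a methyl group and an amino group, and its other two bonds go to C6 and C7. Neither C6 nor C8 carries a hydrogen atom. C7 is a methylene carbon, and O9 is the oxygen of the primary alcohol group on it. At the saddle point the reacting atoms C6, C7, C8 and O9 form a ring of four atoms. In the product, also an open chain, C7 is a methylene bridge between C6 and C8. O9 is now a hydroxyl oxygen on C8, a carbon that bears a methyl group, an amino group and this hydroxyl group.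

In this class one molecule passes through the saddle point; level, geometries and harmonic frequencies: B3LYP-D3(BJ)/def2-SVP, gas phase; both barriers count from the minimum at the reactant end of the path. No vibration is ever at rest; what all of them keep at absolute zero is the zero-point energy, and its change enters the barrier. In electronic energy the barrier is 91.3 kcal/mol, with zero-point energy 86.0 kcal/mol: this step's correction comes to -5.3 kcal/mol. The class is counted over 92 steps: their median correction is -4.3 kcal/mol, and four in five of them fall between -5.2 kcal/mol and -3.1 kcal/mol; the step told here lies under that range. An estimate for a further step of the class: its electronic barrier with 4.3 kcal/mol taken off, give or take 1.2 kcal/mol; at least four counted steps in five bear that out. Checked on this step itself: 87.0 kcal/mol from the rule, 86.0 kcal/mol from the calculation, a distance of 1.0 kcal/mol, inside the margin; the margin is the greater distance from the median to an end of the range, so a step past the end nearer the median may still fall inside it.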